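What happens to the bonds between the labelled atoms in the step `CC(C)(C)OC(=O)[C@H:1]([C:9]#[CH:7])[O:2][CH:3]=[CH2:4]>>CC(C)(C)OC(=O)[CH:1]=[C:9]=[CH:7][CH2:4][CH:3]=[O:2]`, and what barrier does that step carry?

In the reactant `[CH:7]#[C:9][C@H:1]([O:2][CH:3]=[CH2:4])C(=O)OC(C)(C)C`, C1 is a stereocentre with four different substituents: one hydrogen, the tert-butyl ester group, the ethynyl group C9-C7, and the vinyloxy group made up of O2, C3 and C4. The carbonyl carbon of the ester is joined directly to C1 and stands outside the labelled atoms. C9 is the internal alkyne carbon and is bonded to C1. C7 is the terminal alkyne carbon and bears one hydrogen. O2 links C1 to C3, C3 bears one hydrogen and is double-bonded to C4, and C4 is the methylene end of the vinyl group. The step drawn here, read from left to right, is a propargyl Claisen-type [3,3]-sigmatropic rearrangement to an allene.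

The labelled atoms form the open chain C4, C3, O2, C1, C9, C7, with C4 and C7 at its two ends. These two end atoms are joined by C4-C7, the one new carbon-carbon bond of the step. O2-C1 breaks, and it is the one bond lost. C3-O2 rises to a double bond, and C4-C3 drops to a single bond. C1-C9 rises to a double bond, and C9-C7, a triple bond in the reactant, is a double bond in the product. At the saddle point the reacting atoms form a ring of six atoms, and the ester carbonyl group is s-cis to the forming C1-C9 double bond. The product `CC(C)(C)OC(=O)[CH:1]=[C:9]=[CH:7][CH2:4][CH:3]=[O:2]` holds the allene C1, C9, C7: C1 now bears the ester group and one hydrogen, C7 bears one hydrogen and the methylene carbon C4, and C4 carries C3, now an aldehyde carbon with its hydrogen and O2.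

Both barriers are electronic energies in the gas phase, counted from the reactant at its lowest located minimum, on geometries from B3LYP-D3(BJ)/def2-SVP. -0.7 kcal/mol: by so much this step's barrier moves from B3LYP/def2-SVP, 26.1 kcal/mol, to B3LYP-D3(BJ)/def2-SVP, 25.4 kcal/mol. In its class, 112 steps computed alike, the same change comes to -2.3 kcal/mol in the median and to between -3.9 kcal/mol and -1.1 kcal/mol in eight of ten: this step lies over the upper end of that span. A next step of this class computed alike: its barrier at B3LYP/def2-SVP plus the class's median, give or take 1.6 kcal/mol, is what to expect at B3LYP-D3(BJ)/def2-SVP: it held in eight of ten or more of these steps. For this step the sum is 23.8 kcal/mol and the barrier at B3LYP-D3(BJ)/def2-SVP 25.4 kcal/mol: 1.6 kcal/mol apart, within the allowance.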